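The question is how high the barrier of the step `N1([CH2:9][C@@H](C)/C(=N/[H])S)C(CCC(=N1)C)=O.C1(=O)[N:2]([O:4])C(c2ccccc12)=O>>S/C([C@H](C)[CH:9]N1N=C(CCC1=O)C)=N\[H].O=C1c2c(C(=O)[N:2]1[OH:4])cccc2` stands and how long C9-H9 and H9-O4 are at the saddle point.

On seeing the structures, the forecaster thought that the oxygen radical of the phthalimide oxyl would take H9 from the methylene carbon C9. The forecaster was given the structures, the bonds that change, the method and the questions, but no number. It reasoned that the nitrogen on C9 could donate its lone pair into the developing carbon radical. That donation should weaken C9-H9 relative to an ordinary alkane. The forecaster judged that the help should be only moderate, since the lactam carbonyl and the neighbouring hydrazone unit would partly tie up the lone pair. The electrophilic oxyl was thought to gain from polar character at the saddle point. The forecaster argued that the new oxygen-hydrogen bond would be somewhat weaker than the carbon-hydrogen bond being lost. That should place the transition state near the midpoint or slightly late, with H9 a little closer to O4 than to C9. The forecaster assumed a real electronic barrier for this oxyl. Loss of zero-point energy in the stretching bond should lower the barrier, while a tighter arrangement of the partners should raise the free energy slightly.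

As drawn, C9 is joined to a ring nitrogen and to the carbon that bears the methyl group. That nitrogen belongs to a six-membered ring. In the phthalimide oxyl, O4 is bonded to N2. In the products, C9-H9 breaks and H9-O4 forms.

As drawn, the step is a hydrogen atom transfer to the phthalimide N-oxyl radical.

Behind both geometries and energies stands OrbMol v2, a neural network potential. The potential approximates ωB97M-V with def2-TZVPD. A small network taught on like steps at the potential's target DFT level adjusted the electronic energies and left the geometries unchanged.

Numbers mean gas-phase free energy (low modes after Grimme, 298 K, 1 atm), counted from the complex of both partners.

The bond next to the radical oxygen comes first: the calculation gives N2-O4 of length 1.25 Å in the path's first minimum, an N2-O4 distance of 1.33 Å at the saddle and an N2-O4 distance of 1.36 Å at the path's end.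

For the carbon-hydrogen bond, the optimised structures show C9-H9 of length 1.09 Å at the reactant end and a C9-H9 distance of 1.33 Å at the transition state. The forecast of 1.29 Å for C9-H9 came out 0.04 Å too short.

The forming oxygen-hydrogen bond has H9-O4 at 0.98 Å at the product end of the path and an H9-O4 distance of 1.21 Å at the saddle point. The forecast of 1.22 Å for H9-O4 came out 0.01 Å too long.

Turning to the energies, the step carries a 14.5 kcal/mol reaction energy, from one end of the path to the other, where the products remain together as one complex. Its transition state stands behind a 21.5 kcal/mol barrier. The blind forecast of 13.0 kcal/mol for the barrier lay 8.5 kcal/mol too low. The start is one located arrangement of the partners, in one conformer, which need not be the lowest. The correction enters the electronic energy only, and the thermal terms are the potential's own.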